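`[CH:2]#[N+:8][NH-:7].CO/[CH:3]=[CH:6]/[N+](=O)[O-]`

The reacting atoms C2, C3, C6, N7 and N8 close a ring of five atoms at the transition state. Three of them come from `[CH:2]#[N+:8][NH-:7]`, a chain in which C2 carries one hydrogen and is drawn with a triple bond to the formally positive N8, while the formally negative N7 at the other end also carries one hydrogen. The other two come from `CO/[CH:3]=[CH:6]/[N+](=O)[O-]`, whose double bond joins C3, the carbon with the methoxy group, to C6, the carbon with the nitro group. The product `CO[C@H:3]1[CH:2]=[N:8][NH:7][C@@H:6]1[N+](=O)[O-]` is a five-membered ring. Two bonds form: C2-C3 is a new bond between the carbon end of the chain and the methoxy carbon, and N7-C6 is a new bond between the nitrogen end and the nitro carbon. Inside the partners, C2-N8 drops to a double bond and C3-C6 drops to a single bond.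

The drawn structures leave several questions open. Do the two new bonds close side by side, or does one of them run in front of the other? Where on the path does the energy reach its top, and how high is that top? Does the path pass through one stage or through several?

Two conventions are needed for the answers. For the energies, what follows is electronic energy at B3LYP-D3(BJ)/def2-SVP in the gas phase wherever nothing else is named, with each barrier counted from the complex of the two partners. For the bonding, the bond orders are of Wiberg's kind, in the IAO basis and the charges are IAO charges.

The place to start looking is the reactant end of the path, with attention to the two gaps that have to close, one at each end of the chain. In the calculation, 3% into the stretch of the path in which the bonds change, the electronic energy at B3LYP-D3(BJ)/def2-SVP in the gas phase stands at 8.4 kcal/mol above the complex of the two partners; C2-C3 is 2.55 Å long (bond order 0.08), N7-C6 is 2.72 Å long (0.04).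

The next thing to ask is where the top of the profile stands. The computed path answers that the transition state comes at 34% of the stretch of the path in which the bonds change. The climb to it comes out as a 15.0 kcal/mol barrier in electronic energy above the complex of the two partners at B3LYP-D3(BJ)/def2-SVP in the gas phase. A single-point energy on the same geometries yields a 15.1 kcal/mol barrier in electronic energy above the complex of the two partners at ωB97M-V/def2-TZVP//B3LYP-D3(BJ)/def2-SVP in the gas phase. As for the number of stages, the path has a single stage.

Beyond the top, the same two contacts are the ones to watch, now on the product side, where the ring takes on its final bonds. On that side, 75% into the stretch of the path in which the bonds change, the electronic energy at B3LYP-D3(BJ)/def2-SVP in the gas phase stands at 12.7 kcal/mol below the complex of the two partners; C2-C3 is 1.59 Å long (bond order 0.91), N7-C6 is 1.96 Å long (0.71).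

What remains is the sequence of the two ring-closing bonds over the whole course. On this the calculation is definite: along the path N7-C6 lags behind C2-C3.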